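A: Take the structures as drawn. The hydroxy member is `[H]/N=[CH:6]/[O:3]/[CH:5]=[CH:7]/O>>[H]/N=[CH:6]/[CH:7](O)[CH:5]=[O:3]`, the methyl member `[H]/N=[CH:6]/[O:3]/[CH:5]=[CH:7]/C>>[H]/N=[CH:6]/[CH:7](C)[CH:5]=[O:3]`. In each reactant O3 links the imine carbon C6 to the vinyl carbon C5, and C5 is double-bonded to C7.

B: And the group that varies?

A: It sits on C7 itself, the atom that receives the new bond. C6-C7 forms and C6-O3 breaks. C5-O3 rises to a double bond, and C5-C7 drops to a single bond. The imine carbon is handed from oxygen to carbon, and an aldehyde stands in the product.

B: Four reacting atoms, then: C6, O3, C5 and C7. What shape does the saddle point have?

A: The reacting atoms form a ring of four atoms in both members.

B: The change is a hydroxy group in place of a methyl group, directly on an atom that receives a bond. My questions: how high is each barrier, what charge does C7 carry at the saddle point, how far have C6-C7 and C6-O3 come there, and what does the product side look like in energy?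

A: Conventions ahead of any energy: the level is B3LYP-D3/TZVP in the gas phase and the energies are given in electronic energy, unless something else is named; a barrier is counted from the reactant as the data set optimised it on its own. The energies are the RGD1 data set's own, at B3LYP-D3/TZVP; the set assigned each saddle point to its reaction with a trained classifier and reports no path followed from any of them at a DFT level; bond orders and charges are ours, at B3LYP-D3(BJ)/def2-SVP on the data set's geometries.

B: Then the two barriers.

A: Computed for the pair, going from the methyl member to the hydroxy member lowers the barrier in electronic energy at B3LYP-D3/TZVP in the gas phase (above the reactant as the data set optimised it on its own) by 1.2 kcal/mol, from 60.5 kcal/mol to 59.3 kcal/mol.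

B: Now the transition states. The group stands on C7. What does the calculation say about that atom?

A: A word on the quantities: the bond orders are of Wiberg's kind, in the IAO basis and the charges are IAO charges, at B3LYP-D3(BJ)/def2-SVP on the data set's geometries. For the substituted carbon, the charge on C7 at the transition state of the hydroxy member, -0.07 e, is more positive than that at the transition state of the methyl member, -0.27 e.

B: And its partner in the new bond, C6?

A: The hydroxy member shows a charge of 0.15 e on C6 at the transition state of the hydroxy member. The methyl member shows a charge of 0.17 e on C6 at the transition state of the methyl member.

B: Next the bonds themselves, C6-C7 and then C6-O3. How far has each come in the two members, and what of the oxygen that lets C6 go?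

A: On those three quantities, the two members are about the same in the share of its change in bond order that C6-C7 has made, the share of its change in bond order that C6-O3 has made and the charge on O3, all at the transition state.

B: Where does the saddle point stand between reactant and product?

A: By the bond orders, the transition state is central in both members.

B: That leaves the product side, where C7 carries the varied group, the imine carbon and the aldehyde carbon. How do the two reaction energies compare?

A: For the two members side by side, the reaction energy in electronic energy at B3LYP-D3/TZVP in the gas phase (between the molecules of the two sides, each as the data set optimised it on its own) for the hydroxy member, -12.0 kcal/mol, is lower than that for the methyl member, -6.7 kcal/mol.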